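At the reactant end of the path, take nothing on trust and read the drawing: `Fc1cccc([C:3]#[CH:4])c1.C[S:7][OH:5]>>C[S@:7]([C:3](c1cccc(F)c1)=[CH2:4])=[O:5]`. On the left stand two molecules. One is `Fc1cccc([C:3]#[CH:4])c1`, an alkyne whose triple bond joins C3 and C4; C3 carries the fluorinated benzene ring, and C4 carries a hydrogen of its own. The other is `C[S:7][OH:5]`, a sulfenic acid in which S7 carries a methyl group and O5, and O5 carries H5. On the right stands `C[S@:7]([C:3](c1cccc(F)c1)=[CH2:4])=[O:5]`. The drawing demands three changes: C4-H5 forms, C3-S7 forms, and O5-H5 breaks. So H5 must leave O5 for C4, and S7 must attach to C3, the carbon bearing the ring. The C4-C3 bond is drawn triple on the left and double on the right, and the S7-O5 bond single on the left and double on the right. H5, O5, S7, C3 and C4 are the atoms to watch.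

The step drawn here, read from left to right, is a syn addition of a sulfenic acid to an alkyne over five centres, giving the vinyl sulfoxide.

Energies and distances have to come from a calculation. Its terms, open to checking: the setting, unless another is named: electronic energy, B3LYP-D3(BJ)/def2-SVP, the gas phase, with a barrier measured from the complex of the two partners. Likewise, charges are IAO charges and bond orders are Wiberg bond orders in the IAO basis. The path runs in one stage.

Take H5, bound to O5 on the left and to C4 on the right, and S7, bound to C3 on the right. Where do H5 and S7 stand midway through the bond changes? At 50% of the stretch of the path in which the bonds change, the electronic energy at B3LYP-D3(BJ)/def2-SVP in the gas phase is 15.1 kcal/mol above the complex of the two partners, with C4-H5 at 1.52 Å (bond order 0.29), C3-S7 at 2.40 Å (0.33), O5-H5 at 1.10 Å (0.58). Does the loss of O5-H5 keep pace with the gain of C4-H5? Along the path O5-H5 and C4-H5 change together.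

Can the saddle point be pinned down on that stretch? The transition state lies at 52% of the stretch of the path in which the bonds change. And how high is it? In the calculation, the saddle point carries a 15.3 kcal/mol barrier above the complex of the two partners, in electronic energy at B3LYP-D3(BJ)/def2-SVP in the gas phase. Beside it stands a 19.0 kcal/mol barrier above the complex of the two partners, in electronic energy at ωB97M-V/def2-TZVP//B3LYP-D3(BJ)/def2-SVP in the gas phase. Which of O5-H5 and C4-H5 is further along there? At the transition state, O5-H5 and C4-H5 are about equally far along. How far have the bond changes come at that point? Judged by how far the bond changes have come at the transition state, 39% on average (under 40% early, over 60% late), the transition state is early; the per cent of the stretch says where it lies on the way, which is another measure. And C3-S7, the bond to sulfur: where does it reach the middle of its change? C3-S7 reaches half of its change at 55% of the stretch of the path in which the bonds change.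

On the far side of the barrier, does H5 still belong to O5? At 74% of the stretch of the path in which the bonds change, the electronic energy at B3LYP-D3(BJ)/def2-SVP in the gas phase is 1.9 kcal/mol above the complex of the two partners, with C4-H5 at 1.12 Å (bond order 0.81), C3-S7 at 2.25 Å (0.61), O5-H5 at 1.67 Å (0.12). The point at 74% of that stretch is not the path's end: its energy stands 19.8 kcal/mol above the minimum at the product end of the path. The calculation gives a reaction energy of -17.9 kcal/mol between the minima at the two ends of the path, in electronic energy at B3LYP-D3(BJ)/def2-SVP in the gas phase. A basis as small as def2-SVP describes oxidised sulfur poorly. B3LYP-D3(BJ)/def2-SVP puts this step's reaction energy too high: on the same geometries ωB97M-V/def2-TZVP gives -24.9 kcal/mol.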